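`Cl[C:5]#[N+:4][O-:8].C[C:9](C)=[CH2:7]>>C[C:9]1(C)[C:5](Cl)=[N:4][O:8][CH2:7]1`

`[CH:5]#[N+:4][O-:8].C[C:9](C)=[CH2:7]>>C[C:9]1(C)[CH:5]=[N:4][O:8][CH2:7]1`

Read from left to right, both reactions drawn here are of one class: each is a 1,3-dipolar cycloaddition of a nitrile oxide to an alkene.

The chloro member and the hydrogen member share the alkene and the reacting skeleton of the nitrile oxide. The alkene has the double bond C9-C7, with C7 a methylene end and C9 bearing two methyl groups. Each nitrile oxide has the chain C5, N4, O8: C5 is triple-bonded to N4, which carries the positive formal charge and is singly bonded to O8, which carries the negative one. In both members two bonds form, C5-C9 and O8-C7, and no drawn bond breaks. C9-C7 drops to a single bond, and C5-N4 is drawn triple in the nitrile oxide and double in the product. The one group that is changed sits on C5, a reacting atom that gains a bond: a chlorine atom in the chloro member, a hydrogen atom in the hydrogen member. Each product is a neutral five-membered ring of O8, N4, C5, C9 and C7, with that group still on C5.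

The numbers compared are electronic energies in the gas phase; which barrier is the lower is said only for gaps over 1.0 kcal/mol; a barrier means, for both members, the height above the separated molecules; both levels are asked on one set of geometries, optimised at B3LYP-D3(BJ)/def2-SVP.

The chloro member comes to a barrier of 14.9 kcal/mol at M06-2X/def2-TZVP, the hydrogen member to one of 20.9 kcal/mol, a gap of 6.0 kcal/mol with the chloro member as the lower.

The barriers at ωB97M-V/def2-TZVP are 11.9 kcal/mol for the chloro member and 18.6 kcal/mol for the hydrogen member; between the two lies a gap of 6.7 kcal/mol, the chloro member being the lower.

The change from M06-2X/def2-TZVP to ωB97M-V/def2-TZVP moves the chloro member's barrier by -3.0 kcal/mol and the hydrogen member's by -2.3 kcal/mol; with its sign, as the hydrogen member's barrier less the chloro member's, the gap reads +6.0 kcal/mol and then +6.7 kcal/mol: a move of 0.7 kcal/mol.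

Among 865 counted pairs that 961 reactions of the class form, the same change of level moves a barrier by 3.1 kcal/mol in the median and a pair's gap by 0.2 kcal/mol, sizes without sign; eight of ten gaps move by 0.6 kcal/mol or less; counted over the 479 pairs whose gap is called at M06-2X/def2-TZVP: the same order at ωB97M-V/def2-TZVP in 462, the other order in none, too close to call in 17; the count holds this pair too.

For a further pair of this class, the gap at ωB97M-V/def2-TZVP is usually found within 0.6 kcal/mol of the gap at M06-2X/def2-TZVP; the barriers themselves move at least twice as far: 3.1 kcal/mol in the median against 0.2 kcal/mol; how true either level is lies outside these numbers.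

With 0.7 kcal/mol, the move of this pair's gap lies beyond the 0.6 kcal/mol that eight of ten keep; and the order stands: the lower barrier is the chloro member's at M06-2X/def2-TZVP and at ωB97M-V/def2-TZVP.

How often such an estimate holds was counted on some computed cases of the class; for further cases it may hold less often.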